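`CC(C)(C)/[CH:5]=[CH:6]/[N+](=O)[O-].C[C:8](=[O:9])[O:10][OH:2]`

How high is the barrier of this step, when one saddle point can be quoted as so many numbers?

Start with what is drawn, before any energy. The alkene carbon C5 carries a tert-butyl group, and its partner C6 carries a nitro group. On the peracid, O2 bears H2 and is joined to O10, and O10 sits on the carbonyl carbon C8, which also holds O9. The step as drawn is `CC(C)(C)/[CH:5]=[CH:6]/[N+](=O)[O-].C[C:8](=[O:9])[O:10][OH:2]>>CC(C)(C)[C@@H:5]1[C@@H:6]([N+](=O)[O-])[O:2]1.C[C:8]([OH:9])=[O:10]`. The step drawn here, read from left to right, is an epoxidation of an alkene by a peracid (the Prilezhaev reaction). Reading the two sides, C5-O2 and C6-O2 form, O2-O10 and O2-H2 break, and H2-O9 forms, so the peracid leaves as acetic acid.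

From these structures one would expect the alkene to push its pi electrons into the weak oxygen-oxygen bond. The forecaster reasoned that the nitro group would pull electron density out of the double bond. It thought the alkene would then be a poor nucleophile. The tert-butyl group was thought to be too weak a donor to make up for that. A barrier above that of a plain alkyl-substituted alkene with the same peracid was expected. The forecaster reasoned that trading the weak oxygen-oxygen bond and a carbon-carbon pi bond for two carbon-oxygen sigma bonds should run strongly downhill. It expected the lost conjugation of the nitro group and the three-membered ring to hold some of that gain back.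

Now we need a convention for the energies: the level is ωB97M-V/def2-TZVP//B3LYP-D3(BJ)/def2-SVP in the gas phase, the energies are given in electronic energy and a barrier is counted from the separated molecules, unless something else is named. On that footing the calculation arrives at a 28.9 kcal/mol barrier in electronic energy above the separated molecules at ωB97M-V/def2-TZVP//B3LYP-D3(BJ)/def2-SVP in the gas phase. The blind forecast of 24.0 kcal/mol for the barrier in electronic energy above the separated molecules at ωB97M-V/def2-TZVP//B3LYP-D3(BJ)/def2-SVP in the gas phase turned out 4.9 kcal/mol too low.

That is the bare electronic number, so let us walk along the other kinds of energy. Zero-point energy brings a 28.2 kcal/mol barrier in electronic energy with zero-point energy above the separated molecules at ωB97M-V/def2-TZVP//B3LYP-D3(BJ)/def2-SVP in the gas phase. Enthalpy gives a 28.2 kcal/mol barrier in enthalpy above the separated molecules at ωB97M-V/def2-TZVP//B3LYP-D3(BJ)/def2-SVP in the gas phase.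

The free energy of activation is the free-energy difference between the saddle point and the starting molecules, the quantity on which a rate depends. The harmonic treatment yields a 39.6 kcal/mol barrier in free energy (harmonic, 1 atm) above the separated molecules at ωB97M-V/def2-TZVP//B3LYP-D3(BJ)/def2-SVP in the gas phase. Its counterpart in the other standard state is a 37.7 kcal/mol barrier in free energy (harmonic, 1 M) above the separated molecules at ωB97M-V/def2-TZVP//B3LYP-D3(BJ)/def2-SVP in the gas phase. Treating the low modes after Grimme brings a 41.1 kcal/mol barrier in free energy (low modes after Grimme, 1 atm) above the separated molecules at ωB97M-V/def2-TZVP//B3LYP-D3(BJ)/def2-SVP in the gas phase. The matching value in the other standard state is a 39.3 kcal/mol barrier in free energy (low modes after Grimme, 1 M) above the separated molecules at ωB97M-V/def2-TZVP//B3LYP-D3(BJ)/def2-SVP in the gas phase.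

Finally, where does the step lead? The path ends at a -53.4 kcal/mol reaction energy in electronic energy between the minima at the two ends of the path at ωB97M-V/def2-TZVP//B3LYP-D3(BJ)/def2-SVP in the gas phase. The geometry level shows a -50.3 kcal/mol reaction energy in electronic energy between the minima at the two ends of the path at B3LYP-D3(BJ)/def2-SVP in the gas phase. The separated molecules show a -50.1 kcal/mol reaction energy in electronic energy between the separate, relaxed molecules of the two sides at ωB97M-V/def2-TZVP//B3LYP-D3(BJ)/def2-SVP in the gas phase. The blind forecast of -48.0 kcal/mol for the reaction energy in electronic energy between the separate, relaxed molecules of the two sides at ωB97M-V/def2-TZVP//B3LYP-D3(BJ)/def2-SVP in the gas phase turned out 2.1 kcal/mol too high.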